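The bonds to break in `C=[C:7]1[O:3][C:4](=O)[C@@:5]1(C)C(F)(F)F>>C=[C:7]=[C:5](C)C(F)(F)F.O=[C:4]=[O:3]` are C5-C4 and O3-C7, and the double bonds to be made are C5-C7 and C4-O3. The step drawn here, read from left to right, is a loss of carbon dioxide from a 4-alkylidene beta-lactone to an allene. The reactant `C=[C:7]1[O:3][C:4](=O)[C@@:5]1(C)C(F)(F)F` is a four-membered ring of C7, O3, C4 and C5. C7 carries a methylene group outside the ring through a carbon-carbon double bond, and its ring bonds run to O3 and C5. C4 is a carbonyl carbon, with a doubly bonded oxygen outside the ring and ring bonds to O3 and C5. C5 is a quaternary stereocentre and bears a methyl group and a trifluoromethyl group. The allene `C=[C:7]=[C:5](C)C(F)(F)F` has C7 as its central carbon, doubly bonded to the methylene carbon and to C5, and C5 now bears the methyl group, the trifluoromethyl group and that double bond, with its stereocentre gone. In `O=[C:4]=[O:3]`, C4 bears O3 and the old carbonyl oxygen, each by a double bond. Electronic energies in the gas phase, barriers from the reactant at its lowest located minimum; both levels on geometries from B3LYP-D3(BJ)/def2-SVP. From B3LYP/def2-SVP to B3LYP-D3(BJ)/def2-SVP this step's barrier goes from 49.0 kcal/mol to 48.4 kcal/mol: by -0.6 kcal/mol. In its class, 60 steps computed alike, the same change comes to -0.8 kcal/mol in the median and to between -1.4 kcal/mol and -0.4 kcal/mol in eight of ten: this step lies inside that span. Take the barrier at B3LYP/def2-SVP of a next step computed alike and add the median of its class; the barrier at B3LYP-D3(BJ)/def2-SVP should lie within 0.6 kcal/mol of that: in the class itself that held for eight of ten or more of the steps. With nothing added this step's barrier at B3LYP/def2-SVP lies 0.6 kcal/mol from the one at B3LYP-D3(BJ)/def2-SVP; the class's median brings it to 48.2 kcal/mol, which is 0.2 kcal/mol off: within the allowance. The 60 steps counted include this step.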